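`C[c:2]1[n:5][cH:3][cH:8][n:4][n:7]1.CC(C)/[CH:6]=[CH:10]/C`

I start with what is drawn. The ring has six atoms, three of them nitrogen. C2 carries a methyl group and sits between N5 and N7. C8 carries a hydrogen and sits between C3 and N4. C3 carries a hydrogen too and sits between N5 and C8. In the alkene, C6 bears an isopropyl group and C10 bears a methyl group. That is enough to write the step down: `C[c:2]1[n:5][cH:3][cH:8][n:4][n:7]1.CC(C)/[CH:6]=[CH:10]/C>>CC(C)[C@@H:6]1[C@@H:8]2[CH:3]=[N:5][C@@:2](C)([N:7]=[N:4]2)[C@H:10]1C`.

As drawn, from left to right, this step is a Diels-Alder reaction of an azine with an alkene.

I read the bonds off the two sides. Two bonds form: C2-C10 and C8-C6. C10-C6 drops to a single bond. N7-N4 rises to a double bond. N5-C3 rises to a double bond. I check the skeleton on the right. C2 and C8 are now linked three ways: N7 and N4 make one bridge, N5 and C3 a second, C10 and C6 a third. C2 keeps its methyl group. C6 keeps its isopropyl group.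

Next comes what a forecaster expected from these structures. The forecaster expected one passage through one transition state, with no intermediate on the way. The forecaster reasoned that a ring with three nitrogens would draw electrons from an alkene bearing only alkyl groups. It judged that such a pairing would be sluggish. It reasoned that the methyl group on C2 and the isopropyl group on C6 would add cost at both forming bonds. The forecaster argued that the alkene would lean toward C2 because C2 stood between two nitrogens. It expected C2-C10 to change before C8-C6. It expected the transition state to sit near the middle of the path, with both new bonds partly formed.

Now I turn to the calculation. I need a convention for the energies: unless something else is named, an energy here is an electronic energy at B3LYP-D3(BJ)/def2-SVP in the gas phase, and a barrier is counted from the complex of the two partners. Bond orders are Wiberg bond orders in the IAO basis and charges are IAO charges. I watch C2 and C10, then C8 and C6. At 51% of the stretch of the path in which the bonds change the electronic energy at B3LYP-D3(BJ)/def2-SVP in the gas phase is 24.5 kcal/mol above the complex of the two partners, with C2-C10 at 2.21 Å (bond order 0.33), C8-C6 at 2.16 Å (0.36).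

Where does the transition state lie? The transition state comes at 55% of the stretch of the path in which the bonds change. The blind forecast that the transition state would be central holds: judged by how far the bond changes have come at the transition state, 43% on average (under 40% early, over 60% late), the transition state is central; the per cent of the stretch says where it lies on the way, which is another measure.

How high is the top? The calculation gives a barrier in electronic energy above the complex of the two partners at ωB97M-V/def2-TZVP//B3LYP-D3(BJ)/def2-SVP in the gas phase that comes to 26.3 kcal/mol. Beside it I set a barrier in electronic energy above the complex of the two partners at B3LYP-D3(BJ)/def2-SVP in the gas phase that comes to 24.6 kcal/mol. The blind forecast of 27.0 kcal/mol for the barrier in electronic energy above the complex of the two partners at B3LYP-D3(BJ)/def2-SVP in the gas phase was 2.4 kcal/mol too high.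

On its shape, the blind forecast that the path would run in one stage holds: the path has a single stage.

Do C2-C10 and C8-C6 change together or one after the other? At the transition state, C8-C6 and C2-C10 are about equally far along. C2-C10 is half changed at 61% of the stretch of the path in which the bonds change. C8-C6 is half changed at 59% of that stretch. The sequence: the blind forecast that C2-C10 would change before C8-C6 along the path stays open: the calculation does not settle it.

Back to C2-C10 and C8-C6. At 75% of the stretch of the path in which the bonds change the electronic energy at B3LYP-D3(BJ)/def2-SVP in the gas phase is 18.3 kcal/mol above the complex of the two partners, with C2-C10 at 1.96 Å (bond order 0.65), C8-C6 at 1.90 Å (0.69).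

At 75% of that stretch the path is not yet at its end: the energy there lies 25.2 kcal/mol above the minimum at the product end of the path. The step has a reaction energy of -6.9 kcal/mol in electronic energy between the minima at the two ends of the path at B3LYP-D3(BJ)/def2-SVP in the gas phase. This step's reaction energy is better taken from ωB97M-V/def2-TZVP, which on the same geometries gives -13.5 kcal/mol.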